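Let us begin at the reactant end of the path, with every bond as drawn, and put the structures on the board. The whole step, with labels on the reacting atoms, is written `O=Cc1ccc([C:1]#[N+:3][S-:7])cc1.N#C[C:5]#[C:9]C#N>>N#C[c:5]1[c:1](-c2ccc(C=O)cc2)[n:3][s:7][c:9]1C#N`.

Take the left-hand molecule first, `O=Cc1ccc([C:1]#[N+:3][S-:7])cc1`. We see a benzene ring with two groups para to each other: an aldehyde group on one side and, on the other, the chain of C1, N3 and S7. C1 is bonded to the ring and, by a triple bond, to N3. N3 carries a formal plus charge, and S7, at the end of the chain, carries a formal minus charge. So the two ends of this three-atom chain are C1 and S7.

Now its partner, `N#C[C:5]#[C:9]C#N`. Here C5 and C9 share a triple bond, and each of them carries one cyano group. The step drawn here, read from left to right, is a 1,3-dipolar cycloaddition of a nitrile sulfide to an alkyne.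

On the far side of the arrow stands `N#C[c:9]1[s:7][n:3][c:1](-c2ccc(C=O)cc2)[c:5]1C#N`. It holds a five-membered ring in which a nitrogen and a sulfur are neighbours. Tracing the labels across the arrow, we find C1 bonded to C5 and S7 bonded to C9. So two new bonds form, C1-C5 and S7-C9, while C1 keeps its benzene ring and C5 and C9 keep their cyano groups. C1-N3 and C5-C9 are the two reacting triple bonds drawn on the left.

Two conventions go on the board now. The level is B3LYP-D3(BJ)/def2-SVP in the gas phase and the energies are given in electronic energy, unless something else is named; a barrier is counted from the complex of the two partners. By bond order is meant the Wiberg bond order in the IAO basis, by charge the IAO charge.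

The atoms to watch are C1 and C5 on one side, S7 and C9 on the other. 1% into the stretch of the path in which the bonds change, the electronic energy at B3LYP-D3(BJ)/def2-SVP in the gas phase stands at 5.2 kcal/mol above the complex of the two partners; C1-C5 is 2.83 Å long (bond order 0.04), S7-C9 is 2.82 Å long (0.10).

Where does the transition state lie? The transition state lies at 32% of the stretch of the path in which the bonds change. And how far have the bond changes come there? Judged by how far the bond changes have come at the transition state, 20% on average (under 40% early, over 60% late), the transition state is early; the per cent of the stretch says where it lies on the way, which is another measure.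

How high is the barrier? The calculation finds a barrier in electronic energy above the complex of the two partners at B3LYP-D3(BJ)/def2-SVP in the gas phase that comes to 9.8 kcal/mol. Beside it stands a barrier in electronic energy above the complex of the two partners at ωB97M-V/def2-TZVP//B3LYP-D3(BJ)/def2-SVP in the gas phase that comes to 9.1 kcal/mol.

In the calculation, the path has a single stage. Do C1-C5 and S7-C9 change together, or one after the other? Along the path S7-C9 and C1-C5 change together.

We go on along the path and look again at the pairs C1, C5 and S7, C9. 51% into the stretch of the path in which the bonds change, the electronic energy at B3LYP-D3(BJ)/def2-SVP in the gas phase stands at 4.4 kcal/mol above the complex of the two partners; C1-C5 is 2.15 Å long (bond order 0.46), S7-C9 is 2.32 Å long (0.54).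

At 51% of that stretch the path is not yet at its end: the energy there lies 73.5 kcal/mol above the minimum at the product end of the path. The step as a whole comes with a -69.1 kcal/mol reaction energy in electronic energy between the minima at the two ends of the path at B3LYP-D3(BJ)/def2-SVP in the gas phase. B3LYP-D3(BJ)/def2-SVP puts this step's reaction energy too high: on the same geometries ωB97M-V/def2-TZVP gives -83.4 kcal/mol.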